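A study note on one step. The forecaster saw the structures, the bonds that change, the level, the medium and what was asked, and it saw no number of the calculation.

Here is the step: `n12ccc(N([C@@H](c3c(F)ccc(F)c3)C)C)nc1c(cn2)NC(=O)N1[CH2:8][C@@H:1](CC1)[O:3][C:6](C)=[O:9]>>[C:6]([OH:9])(C)=[O:3].Fc1ccc(F)c([C@H](N(C)c2nc3n(ncc3NC(N3CC[CH:1]=[CH:8]3)=O)cc2)C)c1`.

This is a loss of acetic acid from an acetate.

In the reactant the acetate group sits on ring carbon C1 through O3, and O9 is the carbonyl oxygen on C6. C8 is the ring neighbour of C1, bears H8 and is bonded to the ring nitrogen, which carries the urea carbonyl. The ring has five atoms. Between the two sides, O9-H8 forms, O3-C1 breaks and C8-H8 breaks. C6-O9 falls to a single bond, while C6-O3 and C1-C8 each rise to a double bond.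

The forecaster pictured a single cyclic transition state with O9 reaching around to C8 for H8. It reasoned that the carbon-oxygen bond at C1 would stretch ahead of the proton transfer. It reasoned that this would put partial cationic character on C1 and negative charge on the departing acetate, and that O9 should become basic enough to pull H8. The forecaster judged that a secondary centre at C1 should help. It thought the five-membered ring would bring the acetate group and a cis hydrogen on C8 close to eclipsed at small cost. It expected the inductive pull of the nitrogen on C8 to roughly cancel against the acidifying of H8 and the lone pair's conjugation with the forming double bond, with perhaps a small net lowering. The forecaster argued from the intrinsic barriers of simple secondary acetates, and it judged the free energy correction to be small because bond loosening would offset the few rotors lost. The forecaster expected C8-H8 to be stretched and O9-H8 to be about as long. H8 should sit close to the centre between C8 and O9, since the acetate should be substantially developed and basic.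

Gas-phase free energy (1 atm, 298 K, low modes after Grimme) is meant, counted from the minimum on the reactant side.

The origin of both energies and geometries is a neural network potential, OrbMol v2. The potential imitates ωB97M-V/def2-TZVPD. A small network taught on like steps at the potential's target DFT level adjusted the electronic energies and left the geometries unchanged.

For the whole step the calculation arrives at a barrier that comes to 46.6 kcal/mol. The blind guess of 43.0 kcal/mol for the barrier proved 3.6 kcal/mol too low. Beside that barrier stands a 4.9 kcal/mol reaction energy, from the first minimum to the last, the products lying together as one complex. A single starting conformer lies behind the barrier.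

Now the geometry. Take O3-C1: the computation shows O3-C1 at 1.44 Å at the path's reactant end and O3-C1 measuring 1.99 Å in the transition structure.

GFN2-xTB gave the Wiberg bond orders. The saddle point carries an O3-C1 bond order of 0.31 at the saddle point and a C1-C8 bond order of 1.37. Within the acetate unit, the optimised structure has a C6-O9 bond order of 1.43 beside a C6-O3 bond order of 1.47. For the two bonds to H8, the saddle point has a C8-H8 bond order of 0.44 and an O9-H8 bond order of 0.36.

Then the lengths around H8. The reactant has C8-H8 at 1.09 Å at the reactant end, and the saddle point has C8-H8 measuring 1.32 Å at the transition state. The forecast of 1.30 Å for C8-H8 turned out 0.02 Å too short. The product has an O9-H8 length of 0.98 Å in the path's last minimum, and the transition state has O9-H8 at 1.30 Å at the saddle. The guess of 1.32 Å for O9-H8 ended up 0.02 Å too long. The thermal terms stem from the potential without the correction.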